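Start with what is drawn and claim nothing beyond it: `C[C:7]1=[CH:9][C@H:4](c2ncco2)[O:3]1>>C[C:7](/[CH:9]=[CH:4]/c1ncco1)=[O:3]`. The molecule on the left holds a four-membered ring with one oxygen in it. It also carries a five-membered ring with one nitrogen and one oxygen. That second ring is attached to C4, which also bears one hydrogen and is the one stereocentre drawn. C7, on the other side of O3, carries the methyl group and is double-bonded to C9. C9 bears only a hydrogen besides its bonds to C7 and C4. O3 has just two neighbours, C4 and C7.

On the right, the ring of O3, C4, C9 and C7 is open. C7 is now a ketone carbon with the methyl group still on it, and the heteroatom ring is still attached to C4. Reading the change bond by bond, O3-C4 breaks. O3-C7 rises to a double bond, C9-C4 rises to a double bond, and C7-C9 drops to a single bond.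

The step drawn here, read from left to right, is a four-electron ring opening of a 2H-oxete.

The drawing ends there, and several things have to be known that it cannot show. How long is the breaking bond at a given point of the path, and what is the energy there? Where does the transition state lie? How high is the barrier, and what does a second level of theory give for it? Does the path have one stage or several? Each answer needs defined terms. The level is B3LYP-D3(BJ)/def2-SVP in the gas phase and the energies are given in electronic energy, unless something else is named; a barrier is counted from the minimum at the reactant end of the path. Bond orders are Wiberg bond orders in the IAO basis and charges are IAO charges.

Look now at O3 and C4, the pair whose bond is lost. 24% into the stretch of the path in which the bonds change, the electronic energy at B3LYP-D3(BJ)/def2-SVP in the gas phase stands at 13.8 kcal/mol above the minimum at the reactant end of the path; O3-C4 is 1.76 Å long (bond order 0.74).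

The next thing to locate is the top of the climb. Where on this stretch does it stand? The transition state lies at 50% of the stretch of the path in which the bonds change. A position alone needs a reading against the bonds themselves. Judged by how far the bond changes have come, the transition state is central. What does the breaking bond look like at the top? 50% into the stretch of the path in which the bonds change, the electronic energy at B3LYP-D3(BJ)/def2-SVP in the gas phase stands at 18.1 kcal/mol above the minimum at the reactant end of the path; O3-C4 is 1.95 Å long (bond order 0.51). And at which point of the stretch is that bond midway between its two ends? O3-C4 is half changed at 54% of the stretch of the path in which the bonds change.

A sceptic wants the height from more than one level. The climb to the transition state comes out as an 18.1 kcal/mol barrier in electronic energy above the minimum at the reactant end of the path at B3LYP-D3(BJ)/def2-SVP in the gas phase, set beside a 23.3 kcal/mol barrier in electronic energy above the minimum at the reactant end of the path at ωB97M-V/def2-TZVP//B3LYP-D3(BJ)/def2-SVP in the gas phase. One stage or several? The path has a single stage.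

One question remains open. Is the close of that stretch also the close of the path? Take the same pair of atoms once more. 100% into the stretch of the path in which the bonds change, the electronic energy at B3LYP-D3(BJ)/def2-SVP in the gas phase stands at 3.7 kcal/mol above the minimum at the reactant end of the path; O3-C4 is 2.27 Å long (bond order 0.11). The point at 100% of that stretch is not the path's end: its energy stands 38.1 kcal/mol above the minimum at the product end of the path. The step as a whole comes with a reaction energy in electronic energy between the minima at the two ends of the path at B3LYP-D3(BJ)/def2-SVP in the gas phase that comes to -34.4 kcal/mol.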